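For the step `C[c:9]1[c:2](C)[c:7](C)[nH][c:5]1O>>C[C:9]1=[C:2](C)[C:7]2(C)N[C:5]12O`, which bonds change, and what barrier does each of two calculations on one set of geometries give? In `C[c:7]1[nH][c:5](O)[c:9](C)[c:2]1C` a hydroxyl group sits on C5 and a methyl group on C7, and these two carbons flank the nitrogen, which carries its hydrogen; C9, next to C5, and C2, next to C7, each carry a methyl group as well. The class of this step gathers steps that start from one molecule, drawn from two public data sets and recomputed alike, in each of which, as here, a carbon-carbon bond forms, an aromatic carbon-carbon bond becomes a double bond, two aromatic carbon-carbon bonds become single bonds and two aromatic carbon-nitrogen bonds become single bonds. The class takes in which changing bonds share an atom and leaves out all else in a structure; in size the members go up to 9 non-hydrogen atoms. The ring of the reactant is a pyrrole, five-membered and aromatic, running C5, C9, C2, C7 and nitrogen. The step takes this one molecule to an isomer. C5-C7 forms across the ring. C5-C9 drops to a single bond. C9-C2 rises to a double bond. C7-C2 drops to a single bond. The product `C[C:2]1=[C:9](C)[C:5]2(O)N[C:7]12C` holds two new rings that share C5-C7: a three-membered ring of C5, C7 and the nitrogen, and a four-membered ring of C5, C9, C2 and C7. Both C5 and C7 are now saturated carbons at the ring fusion, C5 with its hydroxyl group and C7 with its methyl group. Gas phase, electronic energies, barriers from the minimum at the reactant end of the path; the geometries come from B3LYP-D3(BJ)/def2-SVP. From B3LYP-D3(BJ)/def2-SVP to ωB97M-V/def2-TZVP this step's barrier goes from 99.4 kcal/mol to 96.6 kcal/mol: by -2.8 kcal/mol. The class's own record, 60 steps computed alike: a median move of -2.7 kcal/mol, eight of ten from -3.5 kcal/mol to -1.8 kcal/mol: this step lies inside that span. For a next step of this class computed alike, add the class's median to its barrier at B3LYP-D3(BJ)/def2-SVP and allow 0.9 kcal/mol either way for the barrier at ωB97M-V/def2-TZVP: of the steps counted, eight of ten or more bear that out. Taken as it is, this step's barrier at B3LYP-D3(BJ)/def2-SVP misses the one at ωB97M-V/def2-TZVP by 2.8 kcal/mol; with the median added the sum reads 96.7 kcal/mol and misses by 0.1 kcal/mol: within the allowance. The 60 steps counted include this step.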